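`N#C[C:5]([CH:3]=[CH2:4])=[CH2:9].C1CC1[CH:6]=[O:2]`

Let us begin with the ring of atoms in which the bonds change. At the saddle point the reacting atoms form a ring of six: C9, C5, C3 and C4 from the diene `C=CC(=C)C#N`, C6 and O2 from the aldehyde `O=CC1CC1`. With labels the step is `N#C[C:5]([CH:3]=[CH2:4])=[CH2:9].C1CC1[CH:6]=[O:2]>>N#C[C:5]1=[CH:3][CH2:4][O:2][C@H:6](C2CC2)[CH2:9]1`. You can read the changes off the drawing. C9-C6 forms and C4-O2 forms. C9-C5 drops to a single bond, and C3-C4 drops to a single bond as well. C5-C3 rises to a double bond, and C6-O2 drops to a single bond. Where do the side groups stand? The cyano group is on C5 and the cyclopropyl ring is on C6, and both are carried unchanged into the product `N#CC1=CCO[C@H](C2CC2)C1`. The approach is endo.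

Where do the geometries come from? The saddle point and the minima on both sides were optimised at B3LYP-D3(BJ)/def2-SVP in the gas phase; each of the other levels is a single point on those structures. That leaves you with two questions. What does each of the other levels do to the barrier? And what does the step release at each of them?

Before any energy, fix the convention: barriers are counted from the separated molecules; unless something else is named they are given in electronic energy, in the gas phase, at B3LYP-D3(BJ)/def2-SVP.

Take the shifts as your opening answer, the basis set and then the other functional. Set against B3LYP-D3(BJ)/def2-SVP, B3LYP-D3(BJ)/def2-TZVP//B3LYP-D3(BJ)/def2-SVP raises the barrier, counted from the separated molecules, by 3.3 kcal/mol, both in electronic energy in the gas phase. For the second of the two, set against B3LYP-D3(BJ)/def2-SVP, M06-2X/def2-TZVP//B3LYP-D3(BJ)/def2-SVP raises the barrier, counted from the separated molecules, by 5.2 kcal/mol, both in electronic energy in the gas phase.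

How high is the barrier itself? Here the answer is that with the saddle point and the minima on both sides kept as optimised at B3LYP-D3(BJ)/def2-SVP, the barrier in electronic energy above the separated molecules in the gas phase comes to 23.0 kcal/mol at B3LYP-D3(BJ)/def2-SVP, 26.3 kcal/mol at B3LYP-D3(BJ)/def2-TZVP and 28.2 kcal/mol at M06-2X/def2-TZVP.

Now the reaction energies, in the same order of levels. For the geometry's own level the calculation finds a reaction energy in electronic energy between the separate, relaxed molecules of the two sides at B3LYP-D3(BJ)/def2-SVP in the gas phase that comes to -25.2 kcal/mol. Next comes a reaction energy in electronic energy between the separate, relaxed molecules of the two sides at B3LYP-D3(BJ)/def2-TZVP//B3LYP-D3(BJ)/def2-SVP in the gas phase that comes to -19.1 kcal/mol. The closing entry is a reaction energy in electronic energy between the separate, relaxed molecules of the two sides at M06-2X/def2-TZVP//B3LYP-D3(BJ)/def2-SVP in the gas phase that comes to -26.1 kcal/mol.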